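Which bonds change in `C/[N:9]=[C:1](\c1cccnc1)[O:8][c:3]1ccccc1>>C[N:9]([C:1](c1cccnc1)=[O:8])[c:3]1ccccc1`, where does the barrier of this step stand in its class, and what margin belongs on a further step of that class? C3-N9 has to be made and C3-O8 has to be broken. As drawn, from left to right, this step is a Chapman rearrangement. The reactant is an aryl imidate. Its carbon C1 carries three partners: O8 through a single bond, N9 through a double bond, and a pyridine ring through the ring carbon meta to the ring nitrogen. O8 carries a phenyl group, bonded through its ring carbon C3, one of six carbons in that ring. N9 carries a methyl group. The atoms run in a chain from C3 through O8 and C1 to N9, with C3 and N9 at its two ends and no bond between them. In the step C3 passes from O8 to N9. O8-C1 rises to a double bond and C1-N9 drops to a single bond. The product is an amide with C1 as its carbonyl carbon, and O8 has C1 as its sole partner. N9 there has three carbon partners: C1, the methyl carbon and C3. The zero of every barrier is the reactant at its lowest located minimum; every barrier here is an electronic energy at B3LYP-D3(BJ)/def2-SVP; the structures are the gas-phase ones throughout, and a solvent model is laid on them in single-point calculations. This step has a barrier of 40.0 kcal/mol in the gas phase and one of 38.7 kcal/mol in a conductor-like polarizable continuum model of acetonitrile; the shift with the change of medium is -1.3 kcal/mol. Among the steps counted for the class, 151 in all, the shifts centre on a median of -2.1 kcal/mol, with eight of ten inside -3.5 kcal/mol to -1.1 kcal/mol; this step is one of the counted; it lies within that span. Turning to a further step of this class, the class's rule gives that step's barrier in the conductor-like model of acetonitrile as the one in the gas phase less 2.1 kcal/mol; the margin on that is 1.4 kcal/mol, the farthest that the span runs from its median; that margin is on the change of medium alone; the margin of this class is larger than half of its median shift (1.4 kcal/mol against 2.1 kcal/mol): in eight of ten counted steps the barrier shifts the same way, by -3.5 kcal/mol at one end and -1.1 kcal/mol at the other. This step's barrier by the rule is 40.0 kcal/mol less 2.1 kcal/mol, which is 37.9 kcal/mol, beside 38.7 kcal/mol computed in the conductor-like model of acetonitrile, a distance of 0.8 kcal/mol, inside the margin; without the 2.1 kcal/mol of the rule the gap is 1.3 kcal/mol.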